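`CC(=O)[C:5]#[N+:9][O-:2].COC[C:6]#[CH:8]`

Student: When somebody quotes a barrier for this cycloaddition, how far does the number depend on the level that was used?

Tutor: Let us begin with the ring of atoms in which the bonds change. At the saddle point the reacting atoms O2, N9, C5, C6 and C8 form a ring of five. Three of them come from `CC(=O)[C:5]#[N+:9][O-:2]`, where C5 carries the acetyl group and is triply bonded to N9, which bears a positive formal charge and holds the negatively charged O2. The other two come from the alkyne `[CH:8]#[C:6]COC`, where C6 carries the methoxymethyl group and C8 carries only a hydrogen. The whole step is `CC(=O)[C:5]#[N+:9][O-:2].COC[C:6]#[CH:8]>>COC[c:6]1[c:5](C(C)=O)[n:9][o:2][cH:8]1`. Two bonds form: C5-C6 is a new bond between the two substituted carbons, and O2-C8 closes between the oxygen end and the terminal carbon. In the product `COCc1conc1C(C)=O` the acetyl and methoxymethyl groups therefore stand on neighbouring ring carbons.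

Now your question splits into several. How high is the saddle point above the two separate molecules at the level that found the geometries? What do other levels give on those same structures, and which way does each shift go? For the convention, the level is B3LYP-D3(BJ)/def2-SVP in the gas phase and the energies are given in electronic energy, unless something else is named; a barrier is counted from the separated molecules. The optimisation level itself yields a 7.3 kcal/mol barrier in electronic energy above the separated molecules at B3LYP-D3(BJ)/def2-SVP in the gas phase. On the far side of the saddle point stands a reaction energy in electronic energy between the separate, relaxed molecules of the two sides at B3LYP-D3(BJ)/def2-SVP in the gas phase that comes to -86.3 kcal/mol.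

Take next the levels that share the first part of their name with this one and differ in the basis set. One single point returns a 5.9 kcal/mol barrier in electronic energy above the separated molecules at B3LYP-D3(BJ)/6-31G(d)//B3LYP-D3(BJ)/def2-SVP in the gas phase. As for the shift, in electronic energy in the gas phase, the change from B3LYP-D3(BJ)/def2-SVP to B3LYP-D3(BJ)/6-31G(d)//B3LYP-D3(BJ)/def2-SVP lowers the barrier, counted from the separated molecules, by 1.4 kcal/mol. With the next basis set the result is a 10.5 kcal/mol barrier in electronic energy above the separated molecules at B3LYP-D3(BJ)/def2-TZVP//B3LYP-D3(BJ)/def2-SVP in the gas phase. Here, in electronic energy in the gas phase, the change from B3LYP-D3(BJ)/def2-SVP to B3LYP-D3(BJ)/def2-TZVP//B3LYP-D3(BJ)/def2-SVP raises the barrier, counted from the separated molecules, by 3.2 kcal/mol.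

Then come the two remaining names. For the first of them, in electronic energy in the gas phase, the change from B3LYP-D3(BJ)/def2-SVP to PBE0-D3(BJ)/def2-SVP//B3LYP-D3(BJ)/def2-SVP moves the barrier, counted from the separated molecules, by 0.6 kcal/mol, which counts as about the same. The other one puts the saddle point at a 14.4 kcal/mol barrier in electronic energy above the separated molecules at M06-2X/def2-TZVP//B3LYP-D3(BJ)/def2-SVP in the gas phase. Against the geometry's own level, in electronic energy in the gas phase, the change from B3LYP-D3(BJ)/def2-SVP to M06-2X/def2-TZVP//B3LYP-D3(BJ)/def2-SVP raises the barrier, counted from the separated molecules, by 7.1 kcal/mol.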